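Take this step and look at what sits on its reacting atoms: `C1O[C:6]1=[O:3].C[CH2:8][CH2:2][NH2:9]>>C[CH2:8][C:6]1([OH:3])CO1.[NH:9]=[CH2:2]`. The bonds that change in this step: a carbon-carbon bond forms, a hydrogen-oxygen bond forms, a carbon-carbon bond breaks, a hydrogen-nitrogen bond breaks, a carbon-nitrogen single bond becomes a double bond and a carbon-oxygen double bond becomes a single bond; the members of its class, steps that start from two molecules, drawn from a public data set and recomputed here, share this pattern. The class takes in which changing bonds share an atom and leaves out all else in a structure; in size the members go up to 10 non-hydrogen atoms. What do you see at those atoms? In `[O:3]=[C:6]1CO1`, a three-membered ring lactone, C6 is the carbonyl carbon: it carries O3 as its double-bonded oxygen, and within the ring it is joined to the ring oxygen and to a methylene carbon. The other molecule, `C[CH2:8][CH2:2][NH2:9]`, is propylamine. Its chain runs from a methyl group through C8 and C2 to N9, and H9 is one of the two hydrogens of the amino group on N9. C8 therefore bears the methyl group, and C2 stands between C8 and the nitrogen. Which bonds change? C2-C8 breaks and C6-C8 forms. N9-H9 breaks and O3-H9 forms. C2-N9 rises to a double bond, and C6-O3 drops to a single bond. At the saddle point the reacting atoms form a ring of six atoms: C6, O3, H9, N9, C2 and C8. And what is new in the products? C6 now bears an ethyl group and a hydroxyl group, and C2 and N9 make up methanimine, `C=N`. Barriers from the separated molecules, in electronic energy, in the gas phase, on geometries optimised at B3LYP-D3(BJ)/def2-SVP. Between B3LYP/def2-SVP and B3LYP-D3(BJ)/def2-SVP this step's barrier moves by -6.8 kcal/mol: from 68.3 kcal/mol to 61.5 kcal/mol. Its class, 98 steps computed alike, has a median of -7.1 kcal/mol for that change, with eight of ten from -8.4 kcal/mol to -5.4 kcal/mol: this step lies inside that span. An estimate for a next step of the class computed alike: its barrier at B3LYP/def2-SVP and the class's median on top, 1.7 kcal/mol either way, for the barrier at B3LYP-D3(BJ)/def2-SVP; eight of ten or more of the counted steps bear that out. With nothing added this step's barriers at B3LYP/def2-SVP and at B3LYP-D3(BJ)/def2-SVP lie 6.8 kcal/mol apart; once the median is added the distance is 0.3 kcal/mol (the sum: 61.2 kcal/mol): within the allowance. This step belongs to the 98 steps counted.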